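`C1C[N+:9]([O-:8])=[CH:5]C1.C[C:3](CO)=[CH2:7]>>C[C@:3]1(CO)[C@@H:5]2CCC[N:9]2[O:8][CH2:7]1`

`C1C[N+:9]([O-:8])=[CH:5]C1.C[C:3](C(F)(F)F)=[CH2:7]>>C[C@:3]1(C(F)(F)F)[C@@H:5]2CCC[N:9]2[O:8][CH2:7]1`

Each of the two reactions drawn here, read from left to right, is a 1,3-dipolar cycloaddition of a nitrone to an alkene.

One group separates the two reactions: C3 of the alkene bears a hydroxymethyl group in the hydroxymethyl member and a trifluoromethyl group in the trifluoromethyl member. Every other atom in the drawings is common to both. The nitrone is a five-membered ring in which N9 carries the formal positive charge and O8, attached to N9, the formal negative charge. C5 is double-bonded to N9, and the three remaining ring atoms are methylene carbons. The alkene has a methylene end, C7, double-bonded to C3, and C3 also bears a methyl group. In both members two bonds form, C5-C3 and O8-C7, and no bond breaks. C5-N9 drops to a single bond, and C3-C7 drops to a single bond. The varied group thus stands directly on C3, one of the atoms that receives a new bond. Each product is bicyclic: a new five-membered ring of C3, C5, N9, O8 and C7 shares the C5-N9 bond with the original ring. Its formal charges are gone, and O8 remains bonded to N9. As drawn, C3 and C5 are stereocentres, and C3 has four carbon neighbours: the methyl carbon, the first carbon of the varied group, C5 and C7.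

The kind of energy and the medium stay the same throughout: electronic energy, in the gas phase; two barriers that lie 1.0 kcal/mol or less apart count as too close to call; no structure is optimised anew for either level: the geometries are those of B3LYP-D3(BJ)/def2-SVP; for either member a barrier is the height above the separated molecules.

At B3LYP/def2-SVP the calculation gives 20.2 kcal/mol for the hydroxymethyl member and 15.5 kcal/mol for the trifluoromethyl member; between the two lies a gap of 4.7 kcal/mol, the trifluoromethyl member being the lower.

For the hydroxymethyl member the barrier at B3LYP-D3(BJ)/def2-SVP is 10.5 kcal/mol, for the trifluoromethyl member it is 6.2 kcal/mol, a gap of 4.3 kcal/mol with the trifluoromethyl member as the lower.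

Going from B3LYP/def2-SVP to B3LYP-D3(BJ)/def2-SVP, the barrier of the hydroxymethyl member moves by -9.7 kcal/mol, that of the trifluoromethyl member by -9.3 kcal/mol; the gap, the trifluoromethyl member's barrier less the hydroxymethyl member's, goes from -4.7 kcal/mol to -4.3 kcal/mol: a move of 0.4 kcal/mol.

Among 348 counted pairs that 443 reactions of the class form, a barrier's move has a median size of 8.8 kcal/mol, a gap's move one of 0.5 kcal/mol, and eight of ten gaps move by no more than 0.9 kcal/mol; of the 245 pairs with a called gap at B3LYP/def2-SVP the order is the same at B3LYP-D3(BJ)/def2-SVP for 228, the other way round for none and too close to call for 17; this pair is one of those counted.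

As for a further pair of this class, the gap at B3LYP-D3(BJ)/def2-SVP is usually found within 0.9 kcal/mol of the gap at B3LYP/def2-SVP; a barrier by itself moves by 8.8 kcal/mol in the median, at least twice as far as a gap (0.5 kcal/mol); these numbers are on the change of level alone, not on how true either level is.

The gap of this pair moves by 0.4 kcal/mol, which lies within the 0.9 kcal/mol that covers eight cases of ten; the pair's order holds: the trifluoromethyl member has the lower barrier at B3LYP/def2-SVP and at B3LYP-D3(BJ)/def2-SVP.

How often such an estimate holds was counted on some computed cases of the class; for further cases it may hold less often.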